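`CC(C)(C)O[C:9](=[CH2:4])[CH2:8][Se@@:1](C)=[O:2]>>CC(C)(C)O[C:9]([CH2:4][O:2][Se:1]C)=[CH2:8]`

`C[Se@@:1]([CH2:8][C:9](c1ncco1)=[CH2:4])=[O:2]>>C[Se:1][O:2][CH2:4][C:9](c1ncco1)=[CH2:8]`

The two reactions shown share their class: either one, taken from left to right as drawn, is a [2,3]-sigmatropic rearrangement of an allylic sulfoxide or selenoxide (the Mislow-Evans type).

The single change between the two structures lies on C9: the tert-butoxy member carries a tert-butoxy group there, the oxazol-2-yl member an oxazol-2-yl group. The tert-butoxy group is bound to C9 through its oxygen, the oxazol-2-yl group through the ring carbon between the ring nitrogen and the ring oxygen. On the left-hand side of each reaction stands an allylic selenoxide: Se1 carries a methyl group, a double bond to O2 and a bond to the methylene carbon C8, and C8 is joined to C9, which is double-bonded to the terminal methylene carbon C4. On the right-hand side stands an open-chain isomer in which O2 bridges Se1 and C4, and C8 is the terminal methylene carbon. The bond changes are the same in both reactions. C4-O2 forms. C8-Se1 breaks. Se1-O2 drops to a single bond, C4-C9 drops to a single bond, and C9-C8 rises to a double bond. On each side the varied group stands on C9, an atom at which two carbon-carbon bonds change, one bond away from C4 and from C8.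

Two reaction energies within 1.0 kcal/mol of each other are too close to call; otherwise the more negative one is named as the lower; for both members the reaction energy is taken between the reactant and the product, each at its lowest located minimum, right-hand side less left-hand side; the same structures, those optimised at B3LYP-D3(BJ)/def2-SVP, are used at both levels; what is compared throughout is the electronic reaction energy in the gas phase. At B3LYP-D3(BJ)/def2-SVP the tert-butoxy member shows a reaction energy of -16.8 kcal/mol, the oxazol-2-yl member one of -16.6 kcal/mol; with a difference of 0.2 kcal/mol no lower member is named. The tert-butoxy member's reaction energy at B3LYP-D3(BJ)/def2-TZVP amounts to -10.1 kcal/mol, the oxazol-2-yl member's to -9.0 kcal/mol; the two differ by 1.1 kcal/mol, with the tert-butoxy member the lower. The oxazol-2-yl member's reaction energy less the tert-butoxy member's equals the energy of an exchange on paper, in which the oxazol-2-yl member's reaction runs forwards and the tert-butoxy member's backwards. From B3LYP-D3(BJ)/def2-SVP to B3LYP-D3(BJ)/def2-TZVP, +6.7 kcal/mol is the shift of the tert-butoxy member's reaction energy and +7.6 kcal/mol that of the oxazol-2-yl member's: the difference goes from +0.2 kcal/mol to +1.1 kcal/mol, a change of 0.9 kcal/mol. In this class, where 155 pairs of 130 reactions are counted, this change of level shifts a reaction energy by 11.9 kcal/mol and the difference within a pair by 0.5 kcal/mol, median sizes; in eight pairs out of ten the difference changes by at most 1.0 kcal/mol; ranking is possible at B3LYP-D3(BJ)/def2-SVP for 103 pairs: at B3LYP-D3(BJ)/def2-TZVP the ranking comes out the same in 83, opposite in 1, too close to call in 19; the pairs counted for the class include this pair. If a pair is a new one of this class, no correction is applied: the difference at B3LYP-D3(BJ)/def2-SVP is taken over at B3LYP-D3(BJ)/def2-TZVP, and eight times out of ten that misses by 1.0 kcal/mol or less; in 83 of the 103 ranked pairs the lower member stays the same; for a single reaction energy the median shift is 11.9 kcal/mol: at least twice a difference's 0.5 kcal/mol; the counts compare one setting with the other and give no verdict on either level. Held against that rule, this pair's difference changes by 0.9 kcal/mol, within the rule's 1.0 kcal/mol; the call is too close at B3LYP-D3(BJ)/def2-SVP; at B3LYP-D3(BJ)/def2-TZVP the lower reaction energy belongs to the tert-butoxy member.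

How often such an estimate holds was counted on some computed cases of the class; for further cases it may hold less often.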